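Bonds to make and break in `COC(=O)[N-:7][N+:1](C)=[CH2:4].CO[CH:2]=[CH2:8]>>COC(=O)[N:7]1[N:1](C)[CH2:4][C@H:2](OC)[CH2:8]1`: C4-C2 and N7-C8 to make, none to break outright. As drawn, from left to right, this step is a 1,3-dipolar cycloaddition of an azomethine imine to an alkene.

Start with the azomethine imine, `[CH2:4]=[N+:1](C)[N-:7]C(=O)OC`. Its working part is a chain of three atoms: N7, N1, C4, with N1 in the middle. N7 carries the formal negative charge and the methoxycarbonyl group. N1 carries the formal positive charge and a methyl group, sits singly bonded to N7 and doubly bonded to C4. C4 is a plain methylene end with two hydrogens. So the two chain ends, N7 and C4, are the atoms to watch, with one atom between them.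

The alkene is `[CH2:8]=[CH:2]OC`, methyl vinyl ether. Its two carbons are different. C2 holds the methoxy group through the ether oxygen, plus one hydrogen. C8 is the unsubstituted methylene end.

Pairing, as drawn: C4 bonds to C2, the carbon with the methoxy group, and N7 bonds to C8, the methylene end. C4-N1 drops to a single bond. C2-C8 drops to a single bond too. The methoxycarbonyl group and the methyl group on N1 stay as they are through the step, and neither is on my list of changes. The transition state of this step is exo.

New in `COC(=O)[N:7]1[CH2:8][C@@H:2](OC)[CH2:4][N:1]1C`: a saturated five-membered ring, closed by C4-C2 and N7-C8, with no formal charge on N7 or N1, and C2 now a stereocentre bearing the methoxy group.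

Barriers from the separated molecules, in electronic energy, in the gas phase, on geometries optimised at B3LYP-D3(BJ)/def2-SVP. At M06-2X/def2-TZVP this step's barrier is 13.4 kcal/mol, at ωB97M-V/def2-TZVP 12.6 kcal/mol: a move by -0.8 kcal/mol. Over 95 steps of the class, computed alike, that change has a median of -0.2 kcal/mol; its middle eight tenths run from -0.7 kcal/mol to +0.1 kcal/mol: this step lies under the lower end of that span. Between M06-2X/def2-TZVP and ωB97M-V/def2-TZVP the class's median move is small, -0.2 kcal/mol: on a next step of this class computed alike it is the allowance that counts: 0.5 kcal/mol around the barrier at M06-2X/def2-TZVP with the median added, as in eight of ten or more of these steps. This step's own sum, 13.2 kcal/mol, misses its barrier at ωB97M-V/def2-TZVP by 0.6 kcal/mol: more than the allowance; without the median added the miss is 0.8 kcal/mol; this step is one of the 95 steps counted.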